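The forecaster could see the structures, the bonds that change, the level and the medium. It could see no number of the calculation. I begin where it began, with the drawing.

`COc1ccc(/[N:6]=[CH:7]/[CH:5]=[C:9](/C)[CH3:3])cc1>>COc1ccc([NH:6]/[CH:7]=[CH:5]\[C:9](C)=[CH2:3])cc1`

The step drawn here, read from left to right, is a [1,5] sigmatropic shift of hydrogen from a methyl group, cis to the imine carbon and facing the lone pair of nitrogen, to the nitrogen of a 1-azadiene, giving a dienamine.

I read the left side atom by atom. C3 is a methyl carbon on C9, and it carries H3. C9 bears a second methyl group and is double-bonded to C5. C5 is joined to C7, and C7 is double-bonded to N6. N6 bears a benzene ring with a methoxy group para to it. On the right side the former H3 sits on N6, and C3 is a methylene end. So H3-N6 forms and H3-C3 breaks. C3-C9 rises to a double bond and C9-C5 drops to a single bond. C5-C7 rises to a double bond and C7-N6 drops to a single bond.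

Now the reasoning from the drawing alone. The forecaster pictured H3, C3, C9, C5, C7 and N6 as a closed cycle at the transition state. It reasoned that the hydrogen would have to bridge two atoms far apart in the chain. It reasoned that nitrogen would be a good acceptor for that hydrogen, and that the new bond would be strong. The forecaster thought this would pull the barrier down somewhat. It expected the partly broken bonds and the bending chain to push the barrier back up. The forecaster concluded with one figure for the barrier. It expected the two ends of the path to lie close in energy, and it concluded that the transition state would be central. The forecaster pictured the hydrogen as roughly shared between C3 and N6. It reasoned that H3-N6 would be the shorter of the two bonds because bonds from nitrogen to hydrogen should be shorter at equilibrium. The forecaster guessed one figure for each of the two lengths.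

I set that aside and open the calculation. One thing at a time.

The saddle point comes first. The calculation locates it with a single imaginary frequency of 1814i cm-1. The path runs in one stage.

I take the new bond. The dienamine has H3-N6 at 1.02 Å at the product end of the path. The optimised saddle structure has H3-N6 at 1.32 Å at the transition state. The forecast of 1.32 Å for H3-N6 is exactly the calculated value and counts as a hit.

Now the bond that goes. The starting imine has H3-C3 at 1.10 Å at the reactant end of the path. The saddle structure carries H3-C3 at 1.41 Å at the transition state. The forecast of 1.40 Å for H3-C3 is 0.01 Å shorter than the calculated value and counts as a hit.

Lengths are one measure, and I want a second one: bond orders are Wiberg bond orders in the IAO basis and charges are IAO charges, at B3LYP-D3(BJ)/def2-SVP.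

I begin with the two bonds to the migrating atom. The saddle structure shows H3-N6 with a bond order of 0.44 at the transition state and H3-C3 with a bond order of 0.44. Around C9 I read C3-C9 with a bond order of 1.33 and C9-C5 with a bond order of 1.43. Toward the nitrogen I read C5-C7 with a bond order of 1.36 and C7-N6 with a bond order of 1.49.

How far has each bond come? H3-N6 has made 50% of its change in bond order. For the bond that breaks, H3-C3 has made 54% of its change in bond order. The two forming and breaking bonds have made 52% of their change in bond order on average. The blind forecast that the transition state would be central holds: this is a central transition state. At the transition state, H3-C3 and H3-N6 are about equally far along, with a synchronicity of 0.97 at the transition state.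

I check the motion too. H3-N6 makes up 52% of the stretching of the two forming and breaking bonds in the imaginary mode, and H3-C3 makes up 48% of the stretching of the two forming and breaking bonds in the imaginary mode.

Charges are next, atom by atom. The migrating atom has 0.16 e on H3 at the reactant end of the path and 0.22 e on H3 at the transition state. The carbon it leaves has -0.39 e on C3 at the reactant end of the path and -0.47 e on C3 at the transition state. The nitrogen has -0.28 e on N6 at the reactant end of the path and -0.25 e on N6 at the transition state.

That leaves the energies. Unless something else is named, an energy here is an electronic energy at PBE0-D3(BJ)/def2-TZVP on geometries from B3LYP-D3(BJ)/def2-SVP in the gas phase, and a barrier is counted from the minimum at the reactant end of the path.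

I settle the overall balance and find a reaction energy in electronic energy between the minima at the two ends of the path at PBE0-D3(BJ)/def2-TZVP//B3LYP-D3(BJ)/def2-SVP in the gas phase that comes to 2.3 kcal/mol.

The climb comes out as a 25.0 kcal/mol barrier in electronic energy above the minimum at the reactant end of the path at PBE0-D3(BJ)/def2-TZVP//B3LYP-D3(BJ)/def2-SVP in the gas phase. The blind forecast of 32.0 kcal/mol for the barrier in electronic energy above the minimum at the reactant end of the path at PBE0-D3(BJ)/def2-TZVP//B3LYP-D3(BJ)/def2-SVP in the gas phase lies 7.0 kcal/mol over the calculated value.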